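The groups on the reacting atoms come first. I write the step out: `C[CH2:8][OH:9].N#Cc1cccc([C:7](C(F)F)=[O:5])c1>>C[CH:8]=[O:9].N#Cc1cccc([C@@H:7](C(F)F)[OH:5])c1`. C7 is a carbonyl carbon. It carries O5, a difluoromethyl group and a benzene ring, and that ring bears a cyano group. C8 carries O9, a methyl group, H8 and a second hydrogen. O9 carries H9. As drawn, from left to right, this step is an uncatalysed transfer of two hydrogens from an alcohol to a carbonyl group.

I read the changes off the drawing. Two bonds form, H8-C7 and H9-O5. Two bonds break, H8-C8 and O9-H9. C8-O9 rises to a double bond. C7-O5 drops to a single bond.

What should the energies do? The forecaster reasoned that moving a hydride and a proton at once with no metal or acid to polarize the carbonyl would set the barrier. It reasoned that the electron-poor C7 should accept the hydride readily and bring the barrier somewhat below that of unactivated ketones. The forecaster thought that a plain exchange between alcohol and ketone should sit near thermoneutral. The forecaster argued that the difluoromethyl and cyano groups would pull density out of this carbonyl, so the transfer should be clearly downhill.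

The height is my next question. I fix the terms: the level is ωB97M-V/def2-TZVP//B3LYP-D3(BJ)/def2-SVP in the gas phase, the energies are given in electronic energy and a barrier is counted from the separated molecules, unless something else is named. The calculation gives a 26.4 kcal/mol barrier in electronic energy above the separated molecules at ωB97M-V/def2-TZVP//B3LYP-D3(BJ)/def2-SVP in the gas phase. The blind forecast of 33.0 kcal/mol for the barrier in electronic energy above the separated molecules at ωB97M-V/def2-TZVP//B3LYP-D3(BJ)/def2-SVP in the gas phase came out 6.6 kcal/mol too high.

I keep the same saddle point and change the kind of energy. With zero-point energy I have a 23.1 kcal/mol barrier in electronic energy with zero-point energy above the separated molecules at ωB97M-V/def2-TZVP//B3LYP-D3(BJ)/def2-SVP in the gas phase. Enthalpy comes next, with a 22.4 kcal/mol barrier in enthalpy above the separated molecules at ωB97M-V/def2-TZVP//B3LYP-D3(BJ)/def2-SVP in the gas phase. Free energy brings a 35.5 kcal/mol barrier in free energy (harmonic, 1 atm) above the separated molecules at ωB97M-V/def2-TZVP//B3LYP-D3(BJ)/def2-SVP in the gas phase. Treating the low modes after Grimme, I reach a 36.3 kcal/mol barrier in free energy (low modes after Grimme, 1 atm) above the separated molecules at ωB97M-V/def2-TZVP//B3LYP-D3(BJ)/def2-SVP in the gas phase. The standard state of a free energy is the reference concentration at which every dissolved species is counted. Switching that reference, the harmonic count stands at a 33.6 kcal/mol barrier in free energy (harmonic, 1 M) above the separated molecules at ωB97M-V/def2-TZVP//B3LYP-D3(BJ)/def2-SVP in the gas phase. The Grimme count stands at a 34.4 kcal/mol barrier in free energy (low modes after Grimme, 1 M) above the separated molecules at ωB97M-V/def2-TZVP//B3LYP-D3(BJ)/def2-SVP in the gas phase.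

Now the zero of the count. I can also start from the complex at the reactant end of the path. From that minimum the saddle point stands at a 32.7 kcal/mol barrier in electronic energy above the complex of the two partners at ωB97M-V/def2-TZVP//B3LYP-D3(BJ)/def2-SVP in the gas phase. The free energy from that zero comes to a 29.6 kcal/mol barrier in free energy (low modes after Grimme, 1 M) above the complex of the two partners at ωB97M-V/def2-TZVP//B3LYP-D3(BJ)/def2-SVP in the gas phase. I turn to the gap between the two zeros. Counted from the complex of the two partners the barrier in electronic energy at B3LYP-D3(BJ)/def2-SVP in the gas phase is 11.1 kcal/mol higher than counted from the separated molecules. Keep basis-set superposition in mind: with a double-zeta basis, partners that sit close use each other's basis functions, so the complex and the saddle point both come out a few kcal/mol too low relative to the separated molecules.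

Last, I ask where the step leads. The path ends with a -6.6 kcal/mol reaction energy in electronic energy between the minima at the two ends of the path at ωB97M-V/def2-TZVP//B3LYP-D3(BJ)/def2-SVP in the gas phase. I also note a -3.5 kcal/mol reaction energy in electronic energy between the minima at the two ends of the path at B3LYP-D3(BJ)/def2-SVP in the gas phase. The free molecules give a -3.9 kcal/mol reaction energy in electronic energy between the separate, relaxed molecules of the two sides at ωB97M-V/def2-TZVP//B3LYP-D3(BJ)/def2-SVP in the gas phase. The blind forecast of -8.0 kcal/mol for the reaction energy in electronic energy between the separate, relaxed molecules of the two sides at ωB97M-V/def2-TZVP//B3LYP-D3(BJ)/def2-SVP in the gas phase came out 4.1 kcal/mol too low.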